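`C/[N:2]=[C:5](\c1cccc(Cl)c1)[O:9][c:8]1ccccc1`

C8-N2 forms in this step. C8-O9 breaks in the same step. The reaction as drawn is `C/[N:2]=[C:5](\c1cccc(Cl)c1)[O:9][c:8]1ccccc1>>C[N:2]([C:5](c1cccc(Cl)c1)=[O:9])[c:8]1ccccc1`. The step drawn here, read from left to right, is a Chapman rearrangement.

The reactant `C/[N:2]=[C:5](/[O:9][c:8]1ccccc1)c1cccc(Cl)c1` is an aryl imidate, a neutral molecule with no formal charge drawn on any atom. Its central carbon, C5, carries three partners: a double bond to N2, a single bond to O9, and a phenyl ring with a chlorine atom meta to the point of attachment. N2 bears a methyl group besides that double bond, and it has no bond to any ring. O9 links C5 to C8, and C8 is the ipso carbon of an unsubstituted phenyl ring, six carbons with a hydrogen on each of the other five. C8 and N2 are joined through O9 and C5 in the reactant, so the new bond links two atoms that already belong to one chain. No second molecule enters the step: the atoms of the reactant are the atoms of the product. The methyl group stays on N2 and the chlorine-bearing ring stays on C5 on both sides of the arrow.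

The product `C[N:2]([C:5](=[O:9])c1cccc(Cl)c1)[c:8]1ccccc1` is a tertiary amide. C8-N2 is its new bond, and N2 now bears the methyl group, the phenyl ring through C8, and C5. C5-N2 drops to a single bond, O9-C5 rises to a double bond, and O9 is now a carbonyl oxygen bonded to C5 alone.

The geometries come from B3LYP-D3(BJ)/def2-SVP; the barriers, electronic energies in the gas phase, count from the reactant at its lowest located minimum. From B3LYP/def2-SVP to B3LYP-D3(BJ)/def2-SVP this step's barrier goes from 39.6 kcal/mol to 39.8 kcal/mol: by +0.2 kcal/mol. That move has a median of -0.3 kcal/mol in its class (117 steps computed alike) and runs from -1.6 kcal/mol to +0.2 kcal/mol in eight of ten: this step lies at the upper edge of that span. Between B3LYP/def2-SVP and B3LYP-D3(BJ)/def2-SVP the class's median move is small, -0.3 kcal/mol: on a next step of this class computed alike it is the allowance that counts: 1.3 kcal/mol around the barrier at B3LYP/def2-SVP with the median added, as in eight of ten or more of these steps. On this step itself 39.6 kcal/mol with the median added gives 39.3 kcal/mol, 0.5 kcal/mol from the 39.8 kcal/mol at B3LYP-D3(BJ)/def2-SVP: within that allowance; without the median added the miss is 0.2 kcal/mol; this step is one of the 117 steps counted.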